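`C/[N+:6]([O-:1])=[CH:7]/c1cccc(Cl)c1.FC(F)(F)[C:8]#[CH:4]`

Bonds C7-C8 and O1-C4 are the two to be made in `C/[N+:6]([O-:1])=[CH:7]/c1cccc(Cl)c1.FC(F)(F)[C:8]#[CH:4]>>C[N:6]1[O:1][CH:4]=[C:8](C(F)(F)F)[C@@H:7]1c1cccc(Cl)c1`. As drawn, from left to right, this step is a 1,3-dipolar cycloaddition of a nitrone to an alkyne. The nitrone `C/[N+:6]([O-:1])=[CH:7]/c1cccc(Cl)c1` has its reacting atoms in the chain O1, N6, C7. N6 carries a formal positive charge and a methyl group, O1 is bonded to N6 alone and carries a formal negative charge, and C7 is joined to N6 by a double bond. C7 also holds one hydrogen and a phenyl ring with a chlorine atom meta to the point of attachment. The methyl group on N6 and the ring on C7 are drawn on opposite sides of the C7-N6 double bond. The alkyne `FC(F)(F)[C:8]#[CH:4]` is terminal: C4 holds one hydrogen, and C8 holds the trifluoromethyl group. The two ends of its triple bond are therefore distinct, and the reaction as drawn joins C7 to the carbon with the trifluoromethyl group and O1 to the carbon with the hydrogen. C7-N6 drops to a single bond. C8-C4 drops to a double bond. N6-O1 is drawn as a single bond on both sides of the arrow. The product `C[N:6]1[O:1][CH:4]=[C:8](C(F)(F)F)[C@@H:7]1c1cccc(Cl)c1` holds a new five-membered ring, closed by C7-C8 and O1-C4, and its drawing has no formal charges. C7 is now a stereocentre, drawn as one enantiomer, and bears the hydrogen, the chlorinated phenyl ring, N6 and C8. Counted from the separated molecules: electronic energies, gas phase, geometries from B3LYP-D3(BJ)/def2-SVP throughout. The barrier of this step: 4.8 kcal/mol at B3LYP-D3(BJ)/def2-SVP; 10.3 kcal/mol at B3LYP-D3(BJ)/def2-TZVP; the move, +5.5 kcal/mol. Over 194 steps of the class, computed alike, that change has a median of +4.6 kcal/mol; its middle eight tenths run from +3.8 kcal/mol to +5.4 kcal/mol: this step lies over the upper end of that span. For a next step of this class computed alike: add the class's median to the barrier at B3LYP-D3(BJ)/def2-SVP and allow for 0.8 kcal/mol: so near the sum came to the barrier at B3LYP-D3(BJ)/def2-TZVP in eight of ten or more of these steps. Tried on this step: 9.4 kcal/mol expected, 10.3 kcal/mol found at B3LYP-D3(BJ)/def2-TZVP: off by 0.9 kcal/mol, outside the allowance.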